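What is the barrier of the step `CC(C)[N+:9](O)([O-:2])[CH3:5]>>CC(C)[N:9](O)[O:2][CH3:5]`, and what allowance goes with a next step of its class? Nitrogen N9 of the reactant carries four groups as drawn: an isopropyl group, a hydroxyl group, the methyl carbon C5 and the oxygen O2. This step is classed by the bonds that change in it: a carbon-oxygen bond forms and a carbon-nitrogen bond breaks; the other members are steps that start from one molecule, taken from a public data set and computed anew, that share this pattern. For the class it counts which bonds change and which of them share an atom, nothing else in the molecule; no member has more than 10 non-hydrogen atoms. The reactant is one neutral molecule with two formal charges on neighbouring atoms: N9 bears the positive charge and O2 the negative one. With four bonds, N9 has no lone pair as drawn. The isopropyl group joins N9 through its secondary carbon, which bears two methyl groups, and the hydroxyl oxygen bears one hydrogen. C5 is a methyl carbon whose only bond to a non-hydrogen atom is the one to N9, while O2 is terminal, with N9 as its only neighbour. C5-N9 breaks and C5-O2 forms, and these two bonds share C5. O2 is bonded directly to N9, so the methyl group passes between adjacent atoms. At the saddle point, the reacting atoms C5, O2 and N9 form a ring of three atoms. The product `[CH3:5][O:2][N:9](O)C(C)C` is new in its methoxy group: O2 now bears C5 and no charge, and the uncharged N9 bears three groups and a lone pair. Gas phase, electronic energies, barriers from the minimum at the reactant end of the path; the geometries come from B3LYP-D3(BJ)/def2-SVP. This step's barrier reads 67.4 kcal/mol at B3LYP-D3(BJ)/def2-SVP and 66.7 kcal/mol at ωB97M-V/def2-TZVP, a move by -0.7 kcal/mol. Eight of ten of the 145 steps of its class computed alike show a move between -2.4 kcal/mol and +2.8 kcal/mol, with a median of +0.6 kcal/mol: this step lies inside that span. A median move of +0.6 kcal/mol is less than the scatter around it: the allowance counts for more than the median; the barrier at ωB97M-V/def2-TZVP of a next step computed alike is estimated by its barrier at B3LYP-D3(BJ)/def2-SVP with the class's median added, give or take 3.0 kcal/mol: the sum lay that near in eight of ten or more of the steps counted. Left as it stands, this step's 67.4 kcal/mol at B3LYP-D3(BJ)/def2-SVP lies 0.7 kcal/mol from its barrier at ωB97M-V/def2-TZVP; the sum with the median, 68.0 kcal/mol, is 1.3 kcal/mol off, within the allowance; here the barrier at B3LYP-D3(BJ)/def2-SVP taken as it is lies nearer than the sum. The 145 steps counted include this step.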